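`Br[c:9]1[cH:4][cH:3]o[cH:2]1.FC[CH:1]=[O:5]`

Which quantity changes along with the barrier when we swap the group on C9 of this furan? We draw the bromo member in full: `Br[c:9]1[cH:4][cH:3]o[cH:2]1.FC[CH:1]=[O:5]>>FC[C@@H:1]1[C@@H:2]2O[C@@H:3]([CH:4]=[C:9]2Br)[O:5]1`. On the left stand `Br[c:9]1[cH:4][cH:3]o[cH:2]1`, a five-membered ring with its oxygen between C2 and C3, and `[O:5]=[CH:1]CF`, an aldehyde whose carbon C1 carries a fluoromethyl group. On the right stands `FC[C@H]1O[C@@H]2C=C(Br)[C@H]1O2`.

What happens at the atoms? Two bonds form: C2-C1 and C3-O5. C1-O5 drops to a single bond. In the ring, C2-C9 drops to a single bond, C4-C3 drops to a single bond, and C9-C4 rises to a double bond. The ring oxygen now bridges C2 and C3. In all four members the reacting atoms form a ring of six atoms at the transition state, running C1, C2, C9, C4, C3, O5.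

Now the other three furans: `CO[c:9]1[cH:4][cH:3]o[cH:2]1`, `C[Si](C)(C)[c:9]1[cH:4][cH:3]o[cH:2]1` and `c1ccc(-[c:9]2[cH:4][cH:3]o[cH:2]2)cc1`. The aldehyde stays the same throughout, and the change stands on C9 alone. C9 receives no new bond itself. It is bonded to C2, which takes up C1, and to C4, the neighbour of C3, which takes up O5. We can sort the groups by what is attached to C9. The bromo group is a single atom. The methoxy group and the trimethylsilyl group each carry methyl groups on the attached atom, one on oxygen and three on silicon. The phenyl group is attached through a ring carbon.

Before any energy goes on the board, we agree on its meaning: the setting, unless another is named: electronic energy, ωB97M-V/def2-TZVP//B3LYP-D3(BJ)/def2-SVP, the gas phase, with a barrier measured from the separated molecules. How high is the climb for each member? In the calculation, in rising order of the barrier in electronic energy above the separated molecules at ωB97M-V/def2-TZVP//B3LYP-D3(BJ)/def2-SVP in the gas phase: the methoxy member, 15.2 kcal/mol; the phenyl member, 18.1 kcal/mol; the bromo member, 19.9 kcal/mol, and the trimethylsilyl member, 20.2 kcal/mol, about the same.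

We turn to the transition states, and they need a second convention: by bond order is meant the Wiberg bond order in the IAO basis, by charge the IAO charge, at B3LYP-D3(BJ)/def2-SVP. Where on the path do they stand? The transition state is central in all four members.

How far have the two new bonds come as a pair? The two forming bonds have made 50% of their change in bond order on average at the transition state of the methoxy member, and the two forming bonds have made 51% of their change in bond order on average at the transition state of the bromo member. Then, the two forming bonds have made 52% of their change in bond order on average at the transition state of the phenyl member, and the two forming bonds have made 53% of their change in bond order on average at the transition state of the trimethylsilyl member.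

Now we take the two bonds apart. Which of them has come further? C2-C1 is further along than C3-O5 at the transition state of the methoxy member, and at the transition state of the bromo member, C3-O5 is less advanced than C2-C1. Likewise, at the transition state of the phenyl member, C3-O5 is less advanced than C2-C1, and at the transition state of the trimethylsilyl member, C3-O5 is less advanced than C2-C1.

How evenly do they change? The calculation assigns a synchronicity of 0.69 at the transition state of the methoxy member and a synchronicity of 0.72 at the transition state of the phenyl member. For the remaining pair we read a synchronicity of 0.75 at the transition state of the bromo member and a synchronicity of 0.75 at the transition state of the trimethylsilyl member.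

One distance goes on the board next, the gap between C3 and O5. In the optimised structures, in rising order of the length of C3-O5 at the transition state: the trimethylsilyl member, 2.04 Å, and the bromo member, 2.06 Å, and the phenyl member, 2.07 Å, about the same; the methoxy member, 2.12 Å.

Charges come after that, one atom at a time. O5 is the aldehyde oxygen, and we ask what it carries in each member. As computed, in rising order of the charge on O5 at the transition state: the methoxy member, -0.54 e; the phenyl member, -0.51 e, and the bromo member, -0.50 e, and the trimethylsilyl member, -0.50 e, about the same. C2 is bonded to C9 and takes up C1, so it is the next atom to ask about. We find C2 with a charge of 0.02 e at the transition state of the methoxy member and C2 with a charge of 0.03 e at the transition state of the bromo member. Beside them we write C2 with a charge of 0.03 e at the transition state of the phenyl member and C2 with a charge of 0.04 e at the transition state of the trimethylsilyl member.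

One quantity remains, and for this one we leave the transition state and look only at the two ends of the reaction. For the bromo furan we write down a reaction energy of -3.8 kcal/mol in electronic energy between the separate, relaxed molecules of the two sides at ωB97M-V/def2-TZVP//B3LYP-D3(BJ)/def2-SVP in the gas phase for the bromo member. Beside it goes a reaction energy of -7.9 kcal/mol in electronic energy between the separate, relaxed molecules of the two sides at ωB97M-V/def2-TZVP//B3LYP-D3(BJ)/def2-SVP in the gas phase for the methoxy member. Then comes a reaction energy of -2.9 kcal/mol in electronic energy between the separate, relaxed molecules of the two sides at ωB97M-V/def2-TZVP//B3LYP-D3(BJ)/def2-SVP in the gas phase for the trimethylsilyl member. The column closes with a reaction energy of -4.2 kcal/mol in electronic energy between the separate, relaxed molecules of the two sides at ωB97M-V/def2-TZVP//B3LYP-D3(BJ)/def2-SVP in the gas phase for the phenyl member. Does the reaction energy go along with the barrier here?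

Among the four members, in every pair that differs in both, the lower barrier in electronic energy above the separated molecules at ωB97M-V/def2-TZVP//B3LYP-D3(BJ)/def2-SVP in the gas phase goes with the lower reaction energy between the separate, relaxed molecules of the two sides; in one further pair the barrier differs though the reaction energy does not.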